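Question: for the ring opening `C=C1[C-:9](O)[C@@H:1](O)[N@@H+:6]1C>>C=C(/[C:9](O)=[CH:1]\O)[NH:6]C`, how does the barrier move when the level of theory is changed while the optimised structures are kept?

The bonds change within a ring of four atoms at the saddle point, and three of these atoms carry labels: N6, C1 and C9. In the reactant `C=C1[C-:9](O)[C@@H:1](O)[N@@H+:6]1C`, N6 is drawn with a positive formal charge; it bears a methyl group and a hydrogen atom. C1 carries a hydroxyl group and a hydrogen atom and is joined to both N6 and C9. C9 is drawn with a negative formal charge and also carries a hydroxyl group. The fourth ring carbon bears the methylene group outside the ring and links C9 back to N6.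

Two changes lead to the product `C=C(/[C:9](O)=[CH:1]\O)[NH:6]C`. N6-C1 breaks. C9-C1 rises to a double bond. Both formal charges are gone in the product as drawn: N6 is a neutral amine nitrogen that keeps its methyl group and its hydrogen atom, and the chain holds two carbon-carbon double bonds side by side, each of C9 and C1 still with its hydroxyl group.

The saddle point and the minima on both sides of it were optimised at B3LYP-D3(BJ)/def2-SVP in the gas phase, and every other level is a single point on those structures. An energy needs its convention stated: barriers are counted from the minimum at the reactant end of the path; unless something else is named they are given in electronic energy, in the gas phase, at B3LYP-D3(BJ)/def2-SVP.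

What does each change of level do to the barrier? Take the levels by name, starting with the one that keeps the basis set of the optimisation. By the calculation, set against B3LYP-D3(BJ)/def2-SVP, B3LYP/def2-SVP//B3LYP-D3(BJ)/def2-SVP moves the barrier, counted from the minimum at the reactant end of the path, by 0.0 kcal/mol, which counts as about the same, both in electronic energy in the gas phase. The next level changes both parts of its name, and here, set against B3LYP-D3(BJ)/def2-SVP, M06-2X/def2-TZVP//B3LYP-D3(BJ)/def2-SVP raises the barrier, counted from the minimum at the reactant end of the path, by 3.7 kcal/mol, both in electronic energy in the gas phase. For the remaining level, set against B3LYP-D3(BJ)/def2-SVP, ωB97M-V/def2-TZVP//B3LYP-D3(BJ)/def2-SVP raises the barrier, counted from the minimum at the reactant end of the path, by 2.5 kcal/mol, both in electronic energy in the gas phase.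

How high, then, is the barrier at each level? According to the calculation, with the saddle point and the minima on both sides kept as optimised at B3LYP-D3(BJ)/def2-SVP, the barrier in electronic energy above the minimum at the reactant end of the path in the gas phase comes to 9.1 kcal/mol at B3LYP-D3(BJ)/def2-SVP, 9.1 kcal/mol at B3LYP/def2-SVP, 12.8 kcal/mol at M06-2X/def2-TZVP and 11.6 kcal/mol at ωB97M-V/def2-TZVP.

How much energy separates the two ends of the path? The calculation gives a -56.3 kcal/mol reaction energy in electronic energy between the minima at the two ends of the path at B3LYP-D3(BJ)/def2-SVP in the gas phase. Beside it stands a -56.0 kcal/mol reaction energy in electronic energy between the minima at the two ends of the path at B3LYP/def2-SVP//B3LYP-D3(BJ)/def2-SVP in the gas phase. Next the calculation yields a -52.2 kcal/mol reaction energy in electronic energy between the minima at the two ends of the path at M06-2X/def2-TZVP//B3LYP-D3(BJ)/def2-SVP in the gas phase. The remaining single points give a -51.1 kcal/mol reaction energy in electronic energy between the minima at the two ends of the path at ωB97M-V/def2-TZVP//B3LYP-D3(BJ)/def2-SVP in the gas phase.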